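The bonds to be made and changed are named by the atom labels of the reaction `C[C:2](O)=[O:5].C/[CH:4]=[CH:6]/O>>C[C@@:2]1(O)[O:5][C@H:6](O)[C@H:4]1C`. The class of this step gathers steps that start from two molecules, drawn from a public data set and recomputed alike, in each of which, as here, a carbon-carbon bond forms, a carbon-oxygen bond forms, a carbon-carbon double bond becomes a single bond and a carbon-oxygen double bond becomes a single bond. The class takes in which changing bonds share an atom and leaves out all else in a structure; in size the members go up to 10 non-hydrogen atoms. One partner is acetic acid, whose carboxyl carbon C2 carries a methyl group, a hydroxyl group and the carbonyl oxygen O5. The other partner is an enol, drawn with a trans double bond between C4 and C6: C4 carries a methyl group and one hydrogen, and C6 carries a hydroxyl group and one hydrogen. C2-C4 forms between the carboxyl carbon and the alkene carbon with the methyl group. O5-C6 forms between the carbonyl oxygen and the alkene carbon with the hydroxyl group. C6-C4 drops to a single bond, and C2-O5 drops to a single bond. At the saddle point the reacting atoms form a ring of four atoms. The product is an oxetane, with O5 as the ring oxygen between C2 and C6, and with C4 as the ring carbon between C2 and C6. C2 now bears a methyl group and a hydroxyl group, C6 a hydroxyl group and one hydrogen, and C4 a methyl group and one hydrogen, and all three are stereocentres as drawn. Both barriers are electronic energies in the gas phase, counted from the separated molecules, on geometries from B3LYP-D3(BJ)/def2-SVP. Between B3LYP-D3(BJ)/def2-SVP and ωB97M-V/def2-TZVP this step's barrier moves by +1.1 kcal/mol: from 48.7 kcal/mol to 49.8 kcal/mol. The class's own record, 193 steps computed alike: a median move of +1.0 kcal/mol, eight of ten from -0.5 kcal/mol to +3.1 kcal/mol: this step lies inside that span. The class's median move, +1.0 kcal/mol, is smaller than the allowance, so it is the allowance that counts; take the barrier at B3LYP-D3(BJ)/def2-SVP of a next step computed alike and add the median of its class; the barrier at ωB97M-V/def2-TZVP should lie within 2.1 kcal/mol of that: the sum lay that near in eight of ten or more of the steps counted. With nothing added this step's barriers at B3LYP-D3(BJ)/def2-SVP and at ωB97M-V/def2-TZVP lie 1.1 kcal/mol apart; once the median is added the distance is 0.1 kcal/mol (the sum: 49.7 kcal/mol): within the allowance. This step is one of the 193 steps counted.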